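Of the two new bonds in this step, which one gets going ahead of the other? I make molecules for a living, so I start from the drawing, and the drawn step is `C[Si](C)(C)OC[C:2]#[CH:1].C[BH:9]C>>C[Si](C)(C)OC/[CH:2]=[CH:1]/[B:9](C)C`. The step drawn here, read from left to right, is a hydroboration of an alkyne by a free monomeric borane, boron and hydrogen adding to one side over four centres. Partner A is `[CH:1]#[C:2]CO[Si](C)(C)C`, which bears C1 and C2, and partner B is `C[BH:9]C`, which bears H9 and B9.

Now to read the structures. C1 is the end carbon of the triple bond and carries its own hydrogen. C2 is the inner carbon, and it carries a methylene group whose oxygen bears a trimethylsilyl group. B9 carries two methyl groups and H9. Two bonds form, C1-B9 and C2-H9, and one breaks, B9-H9, while the triple bond between C1 and C2 ends up as a double bond. All of this plays out on four atoms. That leaves plenty to ask. Do these changes come in one go? How far has each bond come at the top of the path? Which partner gives up electrons, and what does each partner pay to get into shape?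

Take the saddle point itself and the length of the three bonds there. The optimised structure has lengths of 1.77 Å for C1-B9 and 1.88 Å for C2-H9 and 1.24 Å for B9-H9 at the transition state. For comparison, the path opens with B9-H9 measuring 1.21 Å at the reactant end of the path and closes with C1-B9 measuring 1.56 Å at the product end of the path and C2-H9 measuring 1.10 Å.

Lengths are only part of it, and bond orders tell how far each change has gone. For these, the charges are IAO charges and the bond orders are of Wiberg's kind, in the IAO basis, at B3LYP-D3(BJ)/def2-SVP. C1-B9 has covered 49% of the way to its product bond order at the transition state; C2-H9 has covered 11% of the way to its product bond order; B9-H9 has covered 19% of the way to its product bond order. As for the sequence, along the path C2-H9 lags behind C1-B9. Along the path the bonds change in one stage. On average the three forming and breaking bonds stand at 26% of their change in bond order at the transition state, and the transition state is early.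

What does the motion over the top look like? The saddle point has a single imaginary frequency of 281i cm-1, and of the stretching of the three forming and breaking bonds in the imaginary mode, C2-H9 makes up 85%.

Electrons next: which way do they go between the two molecules? The orbitals give a lead, since the gap from the HOMO of partner A to the LUMO of partner B at B3LYP-D3(BJ)/def2-SVP, 6.6 eV, is smaller than the gap from the HOMO of partner B to the LUMO of partner A at B3LYP-D3(BJ)/def2-SVP, 8.9 eV. At the saddle point, partner A has given up 0.26 e of charge at the transition state. Boron is the atom to watch on the receiving side. On the path we meet B9 with a charge of 0.21 e at the reactant end of the path, then B9 with a charge of 0.03 e at the transition state.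

Now for the price of getting there, starting with the convention: unless something else is named, an energy here is a free energy (harmonic, 1 M) at ωB97X-D/def2-SVP on geometries from B3LYP-D3(BJ)/def2-SVP in the gas phase and a barrier is counted from the separated molecules. What does it cost to bend each partner into shape? In the calculation, the electronic distortion energy of partner B at B3LYP-D3(BJ)/def2-SVP in the gas phase, 19.4 kcal/mol, is larger than that of partner A, 6.2 kcal/mol. Against that cost stands an electronic interaction energy of -28.4 kcal/mol between the two distorted partners at the transition state at B3LYP-D3(BJ)/def2-SVP in the gas phase.

How high is the climb for a chemist planning this step? In the calculation, level after level on the same structures (the saddle point and the minima on both sides, from B3LYP-D3(BJ)/def2-SVP), the barrier in free energy (harmonic, 1 M) above the separated molecules in the gas phase reads 11.1 kcal/mol at B3LYP-D3(BJ)/def2-SVP, 11.7 kcal/mol at B3LYP-D3(BJ)/6-31G(d), 13.2 kcal/mol at M06-2X/6-311+G(d,p), 13.5 kcal/mol at ωB97X-D/def2-TZVP and 9.9 kcal/mol at ωB97X-D/def2-SVP.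

And where does the step end? The path closes with a reaction energy that comes to -45.6 kcal/mol in free energy (harmonic, 1 M) between the separate, relaxed molecules of the two sides at ωB97X-D/def2-SVP//B3LYP-D3(BJ)/def2-SVP in the gas phase.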